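`CC(C)[C:3]1=[C:11](C)[CH2:10][CH:5]=[CH:8][CH2:7]1`

Three bonds carry this step: H7-H10 has to form, and H7-C7 and C10-H10 have to break. The reaction as drawn runs `CC(C)[C:3]1=[C:11](C)[CH2:10][CH:5]=[CH:8][CH2:7]1>>CC(C)[c:3]1[c:11](C)[cH:10][cH:5][cH:8][cH:7]1.[H][H]`. As drawn, from left to right, this step is a loss of dihydrogen from a cyclohexa-1,4-diene to an arene. The reactant is a six-membered carbon ring with two double bonds. Those double bonds are C3-C11 and C5-C8. The isopropyl group stands on C3 and the methyl group on C11, so the two substituents sit on neighbouring ring carbons. C7 and C10 are the two ring carbons that carry two hydrogens each, and they stand opposite each other, with C3 and C11 on one side and C5 and C8 on the other. H7 is one of the pair on C7 and H10 is one of the pair on C10, so the new bond H7-H10 joins two hydrogens that start on different carbons. Each of those carbons keeps its other hydrogen, and the ring comes out as `C[c:11]1[cH:10][cH:5][cH:8][cH:7][c:3]1C(C)C`, with H7 and H10 leaving as `[H][H]`.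

From here on, barriers are counted from the minimum at the reactant end of the path; unless something else is named they are given in electronic energy, in the gas phase, at B3LYP-D3(BJ)/def2-SVP. Throughout, bond orders are Wiberg bond orders in the IAO basis and charges are IAO charges. The path runs in one stage. Two carbon-hydrogen bonds have to go, on opposite ring carbons. Do H7-C7 and C10-H10 go one after the other, or do they move as a pair? Along the path H7-C7 and C10-H10 change together.

Look at H7 and H10, and at the two carbons C7 and C10 that hold them in the reactant. 26% into the stretch of the path in which the bonds change, the electronic energy at B3LYP-D3(BJ)/def2-SVP in the gas phase stands at 42.0 kcal/mol above the minimum at the reactant end of the path; H7-H10 is 1.18 Å long (bond order 0.26), H7-C7 is 1.40 Å long (0.62), C10-H10 is 1.40 Å long (0.62). Where does the transition state lie? The transition state lies at 35% of the stretch of the path in which the bonds change. How high is the climb to that saddle point? The calculation puts it at a 44.8 kcal/mol barrier in electronic energy above the minimum at the reactant end of the path at B3LYP-D3(BJ)/def2-SVP in the gas phase. Beside that stands a 48.6 kcal/mol barrier in electronic energy above the minimum at the reactant end of the path at ωB97M-V/def2-TZVP//B3LYP-D3(BJ)/def2-SVP in the gas phase. How far have the bond changes come at that saddle point? Judged by how far the bond changes have come at the transition state, 48% on average (under 40% early, over 60% late), the transition state is central; the per cent of the stretch says where it lies on the way, which is another measure. And how do H7-C7 and C10-H10 compare there? At the transition state, H7-C7 and C10-H10 are about equally far along.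

Now look again at H7-H10, the one bond that forms, and at the two bonds to C7 and C10 that break. 73% into the stretch of the path in which the bonds change, the electronic energy at B3LYP-D3(BJ)/def2-SVP in the gas phase stands at 31.0 kcal/mol above the minimum at the reactant end of the path; H7-H10 is 0.78 Å long (bond order 0.86), H7-C7 is 1.90 Å long (0.10), C10-H10 is 1.90 Å long (0.10). The point at 73% of that stretch is not the path's end: its energy stands 34.6 kcal/mol above the minimum at the product end of the path. For the step as drawn, the calculation arrives at a reaction energy of -3.6 kcal/mol in electronic energy between the minima at the two ends of the path at B3LYP-D3(BJ)/def2-SVP in the gas phase.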